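Which bonds change when this azide meets this alkyne, and how high is the barrier of the step?

Read the groups at the reacting atoms off the drawing: `N#CC[N:8]=[N+:3]=[N-:9].c1ccc([C:7]#[CH:6])nc1>>N#CC[n:8]1[n:3][n:9][cH:6][c:7]1-c1ccccn1`.

The step drawn here, read from left to right, is a 1,3-dipolar cycloaddition of an azide to an alkyne.

In the azide, N8 carries a methylene group, and that methylene group carries a cyano group. N3 is the central nitrogen, with the formal plus charge, and N9 is the terminal nitrogen, with the formal minus charge and no substituent. In the alkyne, C7 is bonded to the ring carbon next to the pyridine nitrogen, and C6, the terminal carbon, bears one hydrogen.

Two bonds form between the molecules: N8-C7 joins the substituted azide nitrogen to the substituted alkyne carbon, and N9-C6 joins the terminal nitrogen to the terminal carbon. N8-N3 and N3-N9 are drawn double in the azide and C7-C6 is drawn triple in the alkyne; all stand as bonds of the new ring in the product. That ring has five atoms. In it N8 bears the cyanomethyl group, C7 bears the pyridine ring and C6 bears its hydrogen.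

The two barriers are taken from the separated molecules; one level serves throughout, B3LYP-D3(BJ)/def2-SVP in the gas phase, for geometries and harmonic frequencies too; in this class two molecules meet at the saddle point.

The energy that vibrations keep at absolute zero, the zero-point energy, differs between starting point and saddle point: that difference is added to the electronic barrier.

This step's barrier: 8.8 kcal/mol in electronic energy, 9.6 kcal/mol with zero-point energy; the correction is +0.8 kcal/mol.

177 steps counted for the class: a median correction of +0.7 kcal/mol, four in five between +0.5 kcal/mol and +0.9 kcal/mol; this step's correction lies inside that range.

To estimate a further step of this class, add 0.7 kcal/mol to its electronic barrier and expect to be within 0.2 kcal/mol, as for at least four in five counted steps.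

Checked on this step itself: 9.5 kcal/mol from the rule, 9.6 kcal/mol from the calculation, a distance of 0.1 kcal/mol, inside the margin.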